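`Clc1ccc([C:5]([CH2:2][O:8][CH:1]=[CH2:6])=[CH2:3])cc1`

Note to self, reading the structure as drawn: the para-chlorophenyl ring sits on C5, and besides hydrogens it is the one group on the reacting atoms. The chlorine stands on that ring, para to the carbon joined to C5, and is bonded to no reacting atom. The reactant is `C=COCC(=C)c1ccc(Cl)cc1`, with labels `Clc1ccc([C:5]([CH2:2][O:8][CH:1]=[CH2:6])=[CH2:3])cc1`. Walking along the chain: C6 is a methylene end, double-bonded to C1. C1 carries one hydrogen and is joined to the ether oxygen O8. On the other side of O8 comes the methylene carbon C2, joined to C5. C5 is double-bonded to C3, the second methylene end. So the molecule is an open chain with a vinyl group on one side of the oxygen, and on the other a methylene link to the aryl-bearing alkene carbon.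

In the reaction a new bond C6-C3 forms between the two methylene ends, and O8-C2 breaks, which cuts the ether linkage. In the same step C1-O8 rises to a double bond, C2-C5 rises to a double bond, C6-C1 drops to a single bond and C5-C3 drops to a single bond. At the transition state the reacting atoms form a ring of six atoms, in a chair shape.

The product is `C=C(CCC=O)c1ccc(Cl)cc1`, with labels `Clc1ccc([C:5](=[CH2:2])[CH2:3][CH2:6][CH:1]=[O:8])cc1`. O8 is now the aldehyde oxygen, and C1 is the aldehyde carbon, still carrying its hydrogen. C6 and C3 are two methylene groups in a row, linking C1 to C5. C5 keeps the para-chlorophenyl ring, chlorine in its old place, and C2 is now the methylene end of the alkene at C5. Apart from the benzene ring, the product has no ring, the same as the reactant.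

A card of this reaction's class is counted over 55 reactions that we have computed ourselves, each with a path that joins its two ends; each is, as drawn, a Claisen-type [3,3]-sigmatropic rearrangement of an allyl vinyl or allyl aryl ether, sulfide or amine; all of them are computed here along the path that passes through a chair-shaped saddle point, and start from a 5-substituted allyl vinyl ether. At ωB97M-V/def2-TZVP//B3LYP-D3(BJ)/def2-SVP in the gas phase, all energies are electronic; a barrier counts from the minimum at the reactant end of the path. Eight of ten barriers of the card lie between 26.8 kcal/mol and 32.8 kcal/mol; the median is 30.3 kcal/mol. The card's test on itself: each member is left out in turn and given the median of the others; the mean absolute error is 1.9 kcal/mol, and 62% of the estimates lie within two kcal/mol. The card's estimate for this reaction, made without it, comes to 30.4 kcal/mol. Calculated, the barrier is 29.3 kcal/mol. That lies inside the span of the card's middle eight tenths. The estimate is 1.1 kcal/mol too high; this miss is smaller than the card's mean error, 1.9 kcal/mol. At the saddle point, C6-C3: between 2.24 Å and 2.38 Å in eight of ten of the card's reactions, 2.33 Å by the card's estimate, 2.32 Å in the calculation; O8-C2: between 1.82 Å and 1.93 Å in eight of ten of the card's reactions, 1.90 Å by the card's estimate, 1.90 Å in the calculation. By how far its bonds have changed, this is a central transition state.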